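Look first at the bond that turns: in `c1c(c[c:1](C(C)(C)[CH3:5])[c:10]([cH:2]1)-[c:7]1[cH:4]c(OC)cc[c:8]1[F:9])COc1cc(ccc1)[C@H](C)CC(=O)O`, case A, it is C7-C10, and in `c1(cc(S(=O)(=O)C)c(CO)c(F)c1)-c1c[cH:17][c:16]([c:14](c1)[F:13])-[n:19]1[c:18](nc([cH:12]1)C(O)(C)C)C(C)(c1c(Cl)cccc1Cl)[CH3:15]`, case B, it is N19-C16. What do the two share? Each shows a turn about the bond between two aromatic rings, through the plane. Now read what differs at the axis. In case A both ends are carbons of six-membered benzene rings. In case B, C16 sits in a benzene ring as well, whereas N19 is a nitrogen of a five-membered ring holding two nitrogens, with C18 and C12 as its neighbours in that ring. The origin of both geometries and energies is a neural network potential named OrbMol v2. Start with case A, where a methoxy group sits on the ring carbon bonded to C4, and the carbon opposite C10 carries an ether link to a third benzene ring, whose side chain ends in a carboxylic acid. Around C7-C10 of case A, C1 bears a branched alkyl carbon, C2 bears a hydrogen, C8 bears a fluorine and C4 bears a hydrogen. That branched carbon belongs to a tertiary butyl group, and H5 sits on one of its methyl groups. In the flat form of case A C8 lines up with C2, and C4 with C1. How far does the ring travel? The angle between the two ring planes of case A is about 85° in the starting form, 1° at the top of the barrier and about 85° in the final form. The torsion angle C8-C7-C10-C1 of case A is 179° at the top of the barrier. Now find the outer atoms: F9 sits on C8, H2 on C2 and H4 on C4. At the top of the barrier, where C8 of case A meets C2, F9···H2 is down to 1.86 Å. Where C4 of case A passes C1, the nearest approach is H4···H5 at 1.98 Å. How does the axis itself respond? At the top of the barrier C7-C10 of case A comes to 1.52 Å; it is 1.49 Å in the starting form and 1.50 Å in the final form. The angle C7-C10-C2 of case A moves from 114° through 116° at the top of the barrier to 114°. The scale is gas-phase electronic energy, from the starting form. Here you face a climb of 19.7 kcal/mol to the saddle point for case A. Each barrier comes from one starting conformer only. End minus start of case A is 0.4 kcal/mol, too little to call one the lower. Turn to case B, where the carbon opposite C16 carries a second benzene ring with a fluorine, a hydroxymethyl group and a methylsulfonyl group. Of the four atoms beside the axis of case B, C18 bears a branched alkyl carbon, C12 bears a hydrogen, C14 bears a fluorine and C17 bears a hydrogen. That branched carbon holds two methyl groups and a benzene ring with two chlorines, and H15 sits on one of those methyl groups. At the top of the barrier C18 of case B faces C17 and C12 faces C14. How far does this ring travel? The twist of one ring against the other of case B moves from about 75° through 4° at the top of the barrier to about 85°. The dihedral angle C18-N19-C16-C14 of case B measures 176° at the top of the barrier. Find the outer atoms again: H17 sits on C17, H12 on C12 and F13 on C14. At the top of the barrier, where C18 of case B meets C17, H15···H17 is down to 2.04 Å. Where C12 of case B passes C14, the nearest approach is H12···F13 at 1.99 Å. N19-C16 of case B is 1.42 Å at all three points. In the starting form the angle C12-N19-C16 of case B is 126°, at the top of the barrier 123°, in the final form 125°. This time you meet a saddle point 14.6 kcal/mol above the start for case B. Counted from the start, the final form of case B is 1.1 kcal/mol higher. The same profile gives a return barrier of case B of 13.5 kcal/mol. Which climb costs you less? Case B passes over a barrier 5.1 kcal/mol lower than that of case A. Compare the drawings again: one carries a carboxylic acid chain, the other a methylsulfonyl ring and a hydroxy group. These molecules differ in more than the groups beside the axis. Both profiles rest on the same calculation. The potential imitates ωB97M-V/def2-TZVPD. Each path here crosses one saddle point, with the ring edges passing as you have just followed them. Each molecule has a single computed transition state here, and more may exist.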